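Which bonds have to be made and broken in `C[C:6](=[CH2:9])[C:8](C)=[O:2].C1C[CH:4]=[CH:5]1>>C[C:6]1=[C:8](C)[O:2][C@@H:4]2CC[C@@H:5]2[CH2:9]1`, and what is the barrier of this step?

The step drawn here, read from left to right, is a hetero-Diels-Alder reaction of a heterodiene with an alkene.

Two bonds have to be made: C9-C5 and O2-C4. Four bonds change their order, and none breaks outright. C9-C6, C8-O2 and C5-C4 each drop to a single bond, while C6-C8 rises to a double bond.

The heterodiene is `[CH2:9]=[C:6](C)[C:8](C)=[O:2]`, with the chain C9, C6, C8, O2 as its four reacting atoms. C9 is a methylene end. C6 carries a methyl group, C8 carries a second methyl group, and O2 is the carbonyl oxygen. The alkene is `[CH:4]1=[CH:5]CC1`, cyclobutene, a four-membered ring in which C4 and C5 are the two doubly bonded carbons. Each of them bears one hydrogen and one ring methylene group, and those two methylene groups are joined to each other. The heterodiene has two different ends, carbon C9 and oxygen O2: C5 takes the carbon end and C4 the oxygen end. At the saddle point the reacting atoms form a ring of six atoms, and the shape is exo.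

The product holds a new six-membered ring of O2, C4, C5, C9, C6 and C8, fused to the four-membered ring along C5-C4. C4 now bears O2, C5 bears C9, and each keeps one hydrogen as a stereocentre. Both methyl groups stand on the new double bond C6-C8, and O2 is now an ether oxygen.

Both barriers are electronic energies in the gas phase, counted from the separated molecules, on geometries from B3LYP-D3(BJ)/def2-SVP.

This step's barrier reads 17.2 kcal/mol at B3LYP-D3(BJ)/def2-SVP and 21.3 kcal/mol at B3LYP-D3(BJ)/def2-TZVP, a move by +4.1 kcal/mol.

Among the 153 steps of its class computed alike the median move is +3.8 kcal/mol; between +3.0 kcal/mol and +4.5 kcal/mol lie eight of ten: this step lies inside that span.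

Add the class's median to a barrier at B3LYP-D3(BJ)/def2-SVP: in eight of ten or more of these steps the sum lay within 0.8 kcal/mol of the barrier at B3LYP-D3(BJ)/def2-TZVP; on a next step of the class allow for as much.

For this step the sum is 21.0 kcal/mol and the barrier at B3LYP-D3(BJ)/def2-TZVP 21.3 kcal/mol: 0.3 kcal/mol apart, within the allowance; taken as it is, the barrier at B3LYP-D3(BJ)/def2-SVP misses that at B3LYP-D3(BJ)/def2-TZVP by 4.1 kcal/mol; this step is one of the 153 steps counted.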